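Which groups sit on and next to the reacting atoms? The step as drawn is `CC(=O)[C:9](=O)[C:5](=[O:1])[NH:4]N>>[O+:1]#[C-:5].CC(=O)[C:9](=O)[NH:4]N`. A class means here the same pattern of bonds that form, break or change their order, between the same elements; its members are steps of two public data sets, computed anew.

What is the reactant? `CC(=O)[C:9](=O)[C:5](=[O:1])[NH:4]N` is a hydrazide with three carbonyl groups in a row. C5 is the carbonyl carbon of the hydrazide: it carries O1 as its carbonyl oxygen and is bonded to N4 and to C9. C9 is a ketone carbon, with its own oxygen and with an acetyl group as its third neighbour. N4 bears one hydrogen and an amino group. The atoms form a chain, N4 joined to C5 and C5 joined to C9, and N4 and C9 share no bond.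

Which bonds change? Two bonds break and one forms: C5-C9 breaks, N4-C5 breaks, and N4-C9 forms. C5 leaves the chain and takes O1 with it. The C5-O1 bond is drawn as a double bond in the reactant and as a triple bond in the small product. The acetyl group, the oxygen on C9 and the bond from N4 to the amino group take no part in the bond changes as drawn.

What shape do the reacting atoms take at the saddle point? N4, C5 and C9 form a three-membered ring there, and the C5-O1 bond lies outside that ring.

What is new in the products? One product is carbon monoxide, `[C-:5]#[O+:1]`, made up of C5 and O1, with a formal negative charge on C5 and a formal positive charge on O1. The other, `CC(=O)[C:9](=O)[NH:4]N`, is again a hydrazide: the new bond N4-C9 makes C9 its carbonyl carbon, with the acetyl group as its neighbour.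

Both barriers are electronic energies in the gas phase, counted from the minimum at the reactant end of the path, on geometries from B3LYP-D3(BJ)/def2-SVP. This step's barrier reads 55.5 kcal/mol at B3LYP/def2-SVP and 54.9 kcal/mol at B3LYP-D3(BJ)/def2-SVP, a move by -0.6 kcal/mol. For that change the class's median is -0.6 kcal/mol over 58 steps computed alike; eight of ten lie between -1.3 kcal/mol and -0.1 kcal/mol; this step lies inside that span. What to allow for on a next step of this class computed alike: 0.7 kcal/mol around the barrier at B3LYP/def2-SVP with the class's median added, as in eight of ten or more of these steps. For this step the sum is 54.9 kcal/mol and the barrier at B3LYP-D3(BJ)/def2-SVP 54.9 kcal/mol: 0.0 kcal/mol apart, within the allowance; taken as it is, the barrier at B3LYP/def2-SVP misses that at B3LYP-D3(BJ)/def2-SVP by 0.6 kcal/mol; this step is itself among the 58 steps counted.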